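How far can someone get with this step from the structures alone, and what does the calculation then give?

Take a forecaster who saw the structures and the bonds that change, and who saw no number of the calculation. The step as drawn is `n1cccc([c:8]1[Cl:6])OC(c1cc2c(oc1=O)ccc(CCl)c2)=O.[O-:4][c:5]1ccc(cc1)F>>c1(oc2c(cc1C(=O)Oc1[c:8]([O:4][c:5]3ccc(cc3)F)nccc1)cc(cc2)CCl)=O.[Cl-:6]`.

The step is an attack of an anionic nucleophile at a halogen-bearing aromatic carbon.

C8 bears Cl6 in the substrate, and the 4-fluorophenoxide brings O4. In the product C8-O4 is a new bond and C8-Cl6 is lost.

The forecaster reasoned that the ring nitrogen beside C8 would be the main activator, because it could carry the negative charge as O4 added. To the forecaster a deep addition intermediate seemed unlikely, with only one ring nitrogen and chloride a good leaving group. It expected a single transition state with O4 substantially bonded and C8-Cl6 stretched well beyond its normal length. It pictured C8-O4 as longer than a finished aryl ether bond. The forecaster judged the phenoxide a fairly weak nucleophile because its charge was delocalised, and it thought the fluorine would weaken it slightly further. The forecaster argued that the contacts binding the two partners would have to be given up at the saddle point. It expected the large substrate to stabilise the delocalised anion in return. From this balance the forecaster guessed a value for the barrier and a length for each of the two bonds.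

Now to the calculation: barriers start from the complex of both partners, as gas-phase free energy (298 K and 1 atm, low modes after Grimme), if nothing else is said.

Both geometries and energies were produced by OrbMol v2, which is a neural network potential.

Begin with the new bond. The optimised saddle point has C8-O4 at 1.74 Å at the saddle point. The guess of 1.84 Å for C8-O4 is 0.10 Å longer than the calculated value. The product side has a C8-O4 distance of 1.36 Å at the product end of the path.

Now the bond to chlorine. The reactant side has a C8-Cl6 length of 1.74 Å at the reactant end, and the saddle point has a C8-Cl6 length of 1.82 Å at the saddle. The forecast of 2.08 Å for C8-Cl6 is 0.26 Å longer than the calculated value.

For the bonding at the transition state, GFN2-xTB provided the Wiberg bond orders and the charges. That picture shows C8-O4 with a bond order of 0.53 at the transition state, C8-Cl6 with a bond order of 0.87 and C5-O4 with a bond order of 1.17.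

What about the energies? For the step as a whole the computation returns a reaction energy of -12.2 kcal/mol, from one end of the path to the other, the products staying together as one complex. The climb to the saddle point comes out as a 31.4 kcal/mol barrier. The blind guess of 20.0 kcal/mol for the barrier lies 11.4 kcal/mol under the calculated value. The barrier is that of one starting conformer. The potential was trained to match ωB97M-V with def2-TZVPD. A fit to DFT on like steps lowered the energy of the saddle point by three tenths of a kcal/mol.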